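Two bonds have to be made in `COC(=O)[c:1]1c(=O)o[cH:8][cH:2][cH:6]1.COC[CH:7]=[CH2:5]>>COC[C@@H:7]1[C@@:1]2(C(=O)OC)C(=O)O[C@H:8]([CH:2]=[CH:6]2)[CH2:5]1`: C1-C7 and C8-C5, and no bond has to be broken outright. The step drawn here, read from left to right, is a Diels-Alder reaction of a 2-pyrone with an alkene. The pyrone `COC(=O)[c:1]1[cH:6][cH:2][cH:8]oc1=O` is a six-membered ring of five carbons and one oxygen. The ring oxygen is bonded to C8 and to the lactone carbonyl carbon, and that carbonyl carbon is bonded to C1. C1 bears a methyl ester group and no hydrogen, while C8 bears one hydrogen. In the alkene `[CH2:5]=[CH:7]COC`, C5 is a methylene end, and C7 bears one hydrogen and a methoxymethyl group. The new bond C1-C7 joins the ester-bearing ring carbon to the substituted alkene carbon, and the new bond C8-C5 joins the ring carbon beside the oxygen to the methylene end. In the pyrone ring, C1-C6 and C2-C8 are drawn double and each drops to a single bond, while C6-C2 rises to a double bond. In the alkene, C7-C5 drops to a single bond. The product `COC[C@H:7]1[CH2:5][C@H:8]2[CH:2]=[CH:6][C@:1]1(C(=O)OC)C(=O)O2` is a bridged bicyclic lactone with a new six-membered carbon ring through C1, C7, C5, C8, C2 and C6. C1 now bears the ester group, the lactone carbonyl carbon, C6 and C7, and C8 bears the ring oxygen, C2, C5 and its hydrogen. The geometries come from B3LYP-D3(BJ)/def2-SVP; the barriers, electronic energies in the gas phase, count from the separated molecules. The barrier of this step: 10.5 kcal/mol at B3LYP-D3(BJ)/def2-SVP; 15.6 kcal/mol at ωB97M-V/def2-TZVP; the move, +5.1 kcal/mol. Eight of ten of the 180 steps of its class computed alike show a move between +3.9 kcal/mol and +6.2 kcal/mol, with a median of +4.7 kcal/mol: this step lies inside that span. For a next step of this class computed alike, add the class's median to its barrier at B3LYP-D3(BJ)/def2-SVP and allow 1.5 kcal/mol either way for the barrier at ωB97M-V/def2-TZVP: in the class itself that held for eight of ten or more of the steps. Taken as it is, this step's barrier at B3LYP-D3(BJ)/def2-SVP misses the one at ωB97M-V/def2-TZVP by 5.1 kcal/mol; once the median is added the distance is 0.4 kcal/mol (the sum: 15.2 kcal/mol): within the allowance. This step belongs to the 180 steps counted.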